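A trifluoromethyl group sits on one carbon of a saturated two-carbon bridge, next to a methylene group, in the reaction `FC(F)(F)[C@H:1]1[CH2:5][C@H:6]2[CH:3]=[CH:10][C@@H:7]1[CH:11]=[CH:2]2>>FC(F)(F)[CH:1]=[CH2:5].[cH:6]1[cH:3][cH:10][cH:7][cH:11][cH:2]1`. The step drawn here, read from left to right, is a retro-Diels-Alder loss of an alkene from a bicyclooctadiene to an arene. The reactant `FC(F)(F)[C@H:1]1[CH2:5][C@H:6]2[CH:3]=[CH:10][C@@H:7]1[CH:11]=[CH:2]2` has three bridges between the ring-junction carbons C6 and C7, each of which bears one hydrogen. One bridge is the alkene C3-C10, with C3 bonded to C6 and C10 bonded to C7. Another is the alkene C11-C2, with C2 bonded to C6 and C11 bonded to C7. These four alkene carbons bear one hydrogen each. The third bridge is saturated: C5, the methylene carbon, is bonded to C6, and C1 is bonded to C7. C1 bears one hydrogen and the trifluoromethyl group. Two bonds break, C6-C5 and C7-C1, and these are the two links that tie the saturated bridge to the ring-junction carbons. C1-C5, single in the reactant, rises to a double bond. The two-carbon unit leaves as the alkene `[CH2:5]=[CH:1]C(F)(F)F`, in which C1 keeps its hydrogen and the trifluoromethyl group and C5 is a methylene end. In the remaining six carbons, C6-C3, C6-C2, C10-C7 and C7-C11 gain double-bond character, while C3-C10 and C11-C2, double as drawn, drop to ring bonds of the arene. The new ring is that of benzene, `c1ccccc1`, with six carbons and one hydrogen on each. On geometries from B3LYP-D3(BJ)/def2-SVP throughout: electronic energies in the gas phase, with barriers from the reactant at its lowest located minimum. +3.0 kcal/mol: by so much this step's barrier moves from M06-2X/def2-TZVP, 32.1 kcal/mol, to ωB97M-V/def2-TZVP, 35.1 kcal/mol. In its class, 112 steps computed alike, the same change comes to +3.2 kcal/mol in the median and to between +2.9 kcal/mol and +3.5 kcal/mol in eight of ten: this step lies inside that span. For a next step of this class computed alike: add the class's median to the barrier at M06-2X/def2-TZVP and allow for 0.3 kcal/mol: in eight of ten or more of these steps the sum lay that near the barrier at ωB97M-V/def2-TZVP. For this step too the sum came within the allowance: 35.3 kcal/mol, 0.2 kcal/mol from its barrier at ωB97M-V/def2-TZVP; taken as it is, the barrier at M06-2X/def2-TZVP misses that at ωB97M-V/def2-TZVP by 3.0 kcal/mol; this step is itself among the 112 steps counted.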